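On the left of `C/[N:3]=[CH:7]/[CH:6]=[C:4](/c1ccc(F)cc1)[CH3:1]>>C[NH:3]/[CH:7]=[CH:6]\[C:4](c1ccc(F)cc1)=[CH2:1]`, the imine nitrogen N3 carries a methyl group and is double-bonded to C7; C7 is joined to C6, which is double-bonded to C4, and C4 bears a para-fluorophenyl group and the methyl carbon C1. That carbon carries H1. On the right, H1-N3 forms and H1-C1 breaks. C1-C4 and C6-C7 each rise to a double bond, while C4-C6 and C7-N3 each drop to a single bond.

As drawn, from left to right, this step is a [1,5] sigmatropic shift of hydrogen from a methyl group, cis to the imine carbon and facing the lone pair of nitrogen, to the nitrogen of a 1-azadiene, giving a dienamine.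

From the structures one would expect a concerted, pericyclic passage of H1 from C1 to N3. The forecaster reasoned that the barrier would have to pay for a carbon-hydrogen bond largely broken and a new bond to nitrogen only partly formed. It reasoned too that the chain would have to twist out of planarity to bring its ends together. The forecaster thought that the electronegative nitrogen would accept the hydrogen with some polar character and that this would lower the climb somewhat against an all-carbon chain. The para-fluorophenyl group should stabilise the saddle point slightly. For the overall energy, the forecaster reasoned that an imine should be more stable than its enamine tautomer, and that conjugation in the product would partly offset this. The step was expected to be uphill.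

Energies are given in electronic energy at ωB97M-V/def2-TZVP//B3LYP-D3(BJ)/def2-SVP in the gas phase and a barrier is counted from the reactant at its lowest located minimum, unless something else is named. The calculation gives a 31.2 kcal/mol barrier above the reactant at its lowest located minimum, in electronic energy at ωB97M-V/def2-TZVP//B3LYP-D3(BJ)/def2-SVP in the gas phase. On the height of the climb, the blind forecast of 34.0 kcal/mol for the barrier in electronic energy above the reactant at its lowest located minimum at ωB97M-V/def2-TZVP//B3LYP-D3(BJ)/def2-SVP in the gas phase turned out 2.8 kcal/mol too high.

This one saddle point carries several barriers. With zero-point energy included, the figure is a 28.3 kcal/mol barrier above the reactant at its lowest located minimum, in electronic energy with zero-point energy at ωB97M-V/def2-TZVP//B3LYP-D3(BJ)/def2-SVP in the gas phase. Enthalpy brings a 27.8 kcal/mol barrier above the reactant at its lowest located minimum, in enthalpy at ωB97M-V/def2-TZVP//B3LYP-D3(BJ)/def2-SVP in the gas phase.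

The free energy of activation is the difference in free energy between the saddle point and the reactant, with thermal and entropic terms included alongside the electronic energy. The harmonic treatment comes to a 29.0 kcal/mol barrier above the reactant at its lowest located minimum, in free energy (harmonic, 1 atm) at ωB97M-V/def2-TZVP//B3LYP-D3(BJ)/def2-SVP in the gas phase. With the low modes treated apart, next comes a 29.0 kcal/mol barrier above the reactant at its lowest located minimum, in free energy (low modes after Grimme, 1 atm) at ωB97M-V/def2-TZVP//B3LYP-D3(BJ)/def2-SVP in the gas phase. The change of standard state then brings a 29.0 kcal/mol barrier above the reactant at its lowest located minimum, in free energy (harmonic, 1 M) at ωB97M-V/def2-TZVP//B3LYP-D3(BJ)/def2-SVP in the gas phase and a 29.0 kcal/mol barrier above the reactant at its lowest located minimum, in free energy (low modes after Grimme, 1 M) at ωB97M-V/def2-TZVP//B3LYP-D3(BJ)/def2-SVP in the gas phase.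

The method can be varied as well. Side by side, keeping the structures of the saddle point and of the minima on both sides as B3LYP-D3(BJ)/def2-SVP gave them, the barrier in electronic energy above the reactant at its lowest located minimum in the gas phase is 27.1 kcal/mol at B3LYP-D3(BJ)/def2-SVP, 30.4 kcal/mol at M06-2X/6-311+G(d,p), 28.1 kcal/mol at ωB97X-D/def2-SVP, 30.7 kcal/mol at ωB97X-D/def2-TZVP and 31.2 kcal/mol at ωB97M-V/def2-TZVP. Taken singly, with B3LYP-D3(BJ)/def2-SVP as the reference, M06-2X/6-311+G(d,p)//B3LYP-D3(BJ)/def2-SVP gives a barrier, counted from the reactant at its lowest located minimum, that is 3.3 kcal/mol higher, in electronic energy in the gas phase. In the same terms, with B3LYP-D3(BJ)/def2-SVP as the reference, ωB97X-D/def2-TZVP//B3LYP-D3(BJ)/def2-SVP gives a barrier, counted from the reactant at its lowest located minimum, that is 3.6 kcal/mol higher, in electronic energy in the gas phase. With B3LYP-D3(BJ)/def2-SVP as the reference, ωB97X-D/def2-SVP//B3LYP-D3(BJ)/def2-SVP moves the barrier, counted from the reactant at its lowest located minimum, by no more than 1.0 kcal/mol, in electronic energy in the gas phase: the two values count as about the same.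

The step leads on to the dienamine of the right-hand side. The path closes with a 3.8 kcal/mol reaction energy between the minima at the two ends of the path, in electronic energy at ωB97M-V/def2-TZVP//B3LYP-D3(BJ)/def2-SVP in the gas phase. The geometry's own method has a 4.3 kcal/mol reaction energy between the minima at the two ends of the path, in electronic energy at B3LYP-D3(BJ)/def2-SVP in the gas phase. The calculation reports a 4.2 kcal/mol reaction energy between the reactant and the product, each at its lowest located minimum, in electronic energy at ωB97M-V/def2-TZVP//B3LYP-D3(BJ)/def2-SVP in the gas phase. The blind forecast of 4.0 kcal/mol for the reaction energy in electronic energy between the reactant and the product, each at its lowest located minimum at ωB97M-V/def2-TZVP//B3LYP-D3(BJ)/def2-SVP in the gas phase turned out 0.2 kcal/mol too low, which counts as a hit.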